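`C=[C:3]([CH:1]=O)/[C:4](N)=[N:8]/N`

What does one group on C4 do to a formyl shift that passes through a ring of four reacting atoms? The step to examine is `C=[C:3]([CH:1]=O)/[C:4](N)=[N:8]/N>>C=[C:3]=[C:4](N)[N:8](N)[CH:1]=O` for the amino member and `C=[C:3]([CH:1]=O)/[C:4](C)=[N:8]/N>>C=[C:3]=[C:4](C)[N:8](N)[CH:1]=O` for the methyl member. In both, the formyl carbon C1 leaves C3 and ends up on N8: C3-C1 breaks and C1-N8 forms. C4 sits between C3 and N8 in that ring. It keeps all its neighbours, yet it is directly joined to both atoms that exchange the formyl group. An amino group stands there in one member, a methyl group in the other, and nothing else is changed.

How high is each barrier? A convention is needed before any energy is named: unless something else is named, an energy here is an electronic energy at ωB97M-V/def2-TZVP on geometries from B3LYP-D3(BJ)/def2-SVP in the gas phase, and a barrier is counted from the minimum at the reactant end of the path. With that fixed, going from the methyl member to the amino member lowers the barrier in electronic energy above the minimum at the reactant end of the path at ωB97M-V/def2-TZVP//B3LYP-D3(BJ)/def2-SVP in the gas phase by 5.8 kcal/mol, from 57.2 kcal/mol to 51.4 kcal/mol.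

What has to be known next is what each transition state looks like. One note on the terms: bond orders are Wiberg bond orders in the IAO basis and charges are IAO charges, at B3LYP-D3(BJ)/def2-SVP. C3 is the atom that gives up the formyl group, and it is a neighbour of the varied position. How long is the breaking bond? The optimised saddle points answer that C3-C1 at the transition state of the amino member, 2.25 Å, is longer than that bond at the transition state of the methyl member, 2.15 Å. Which quantities are left alone by the exchange? According to the calculation, the two members are about the same in the C1-N8 distance and the charge on C1, all at the transition state.

How evenly do the two bonds change within each member? For the amino case, C1-N8 and C3-C1 are about equally far along at the transition state of the amino member. For the methyl case, C1-N8 and C3-C1 are about equally far along at the transition state of the methyl member. As for the place of the saddle point on the path, the transition state is late in both members.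

Where does the step end? At the product minima, the reaction energy in electronic energy between the minima at the two ends of the path at ωB97M-V/def2-TZVP//B3LYP-D3(BJ)/def2-SVP in the gas phase for the methyl member, 7.5 kcal/mol, is lower than that for the amino member, 17.7 kcal/mol.

Then the charges on the two atoms that flank C4. At the nitrogen that receives the formyl group, the charge on N8 at the transition state of the amino member, -0.09 e, is more negative than that at the transition state of the methyl member, -0.03 e. At the carbon that releases it, the charge on C3 at the transition state of the methyl member, -0.24 e, is more positive than that at the transition state of the amino member, -0.31 e. Which charge on C3 goes with which barrier?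

In this pair the lower barrier in electronic energy above the minimum at the reactant end of the path at ωB97M-V/def2-TZVP//B3LYP-D3(BJ)/def2-SVP in the gas phase goes with the more negative charge on C3 at the transition state.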